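Question: which bonds are made and lost in the step `Fc1cccc(CC[S@@H+:9][SiH2-:5])c1>>Fc1cccc(CC[S:9][SiH3:5])c1`, and what reaction energy does it have?

At the sulfur S9 sit the hydrogen H9 and a chain of two methylene groups that leads to a benzene ring with fluorine in the meta position; at the silicon Si5 sit two hydrogens. As drawn, from left to right, this step is a shift of a hydrogen from sulfur to silicon in the Lewis adduct of a silylene with a single thiol molecule, the second half of the insertion into the S-H bond, computed in the gas phase.

Each side of the step is a single molecule. On the left, `Fc1cccc(CC[SH+:9][SiH2-:5])c1` has a positive formal charge on S9 and a negative formal charge on Si5, and its net charge is zero. On the right, `Fc1cccc(CC[S:9][SiH3:5])c1` is a neutral sulfide with no formal charge on any atom. The new bond on the product side is Si5-H9, and the bond that is gone is S9-H9; one bond forms and one breaks, and H9 is the atom they share. Si5 bears three hydrogens on the product side, the former H9 and the two it held on the left, and these make up a silyl group on sulfur. S9 has three bonds on the left and two on the right, and Si5 has three bonds on the left and four on the right.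

Both reaction energies are taken between the reactant and the product, each at its lowest located minimum, the reactant side's energy being taken off the product side's; the geometries, the harmonic frequencies and the energies all come from one level, B3LYP-D3(BJ)/def2-SVP in the gas phase; the class is one in which one molecule becomes another. This step's reaction energy: -44.2 kcal/mol in electronic energy, -43.1 kcal/mol with zero-point energy; the correction is +1.1 kcal/mol. The correction is a change in zero-point energy, the energy that every vibration keeps even at absolute zero: no molecule is gained or lost here, so the correction reflects stiffer or softer vibrations, not more or fewer of them. Class aside, over 17,607 computed steps in which one molecule becomes another, none larger than 26 non-hydrogen atoms, the median of the corrections is 0.0 kcal/mol and four in five fall between -0.9 kcal/mol and +1.9 kcal/mol; where no class is known, the rule by the count of molecules adds nothing to the electronic reaction energy; keep a margin of 1.9 kcal/mol. The 141 steps counted for this class have their median correction at +0.8 kcal/mol, and four in five of the corrections lie between +0.7 kcal/mol and +1.0 kcal/mol; this step's own correction lies over that range. The class's rule gives a further step's reaction energy with zero-point energy as its electronic reaction energy plus 0.8 kcal/mol, and its margin is 0.2 kcal/mol, that range's farthest reach from its median, which covers at least four in five of the counted steps; it is the correction's spread that the margin measures: how accurate the reaction energy is at this level is another matter. Worked on this step, the rule by the count of molecules keeps -44.2 kcal/mol; the calculation has -43.1 kcal/mol; the two lie 1.1 kcal/mol apart, inside the count's margin of 1.9 kcal/mol. By the class's rule the estimate is -44.2 kcal/mol plus 0.8 kcal/mol, or -43.4 kcal/mol: a gap of 0.3 kcal/mol to the computed -43.1 kcal/mol, outside that rule's margin of 0.2 kcal/mol; here the class's rule comes nearer.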